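`C[N:9]=[O:5].N=[C:2](N)[NH2:6]`

Four atoms carry every change in this step: C2, N6, N9 and O5, which form a ring of four reacting atoms at the saddle point. What do the drawn structures say about them? The reactants are `C[N:9]=[O:5]` and `N=[C:2](N)[NH2:6]`. In the second of these, C2 holds the amino nitrogen N6; in the nitroso partner, N9 is joined to O5 by a double bond and bears a methyl group. The product is `[H]/N=[C:2](/N)[O:5][N:9](C)[NH2:6]`. Here O5 stands between C2 and N9, and N6 sits on N9. Reading one side against the other, N9-N6 forms, O5-C2 forms, and C2-N6 breaks. N9-O5 drops to a single bond. In effect the nitrogen-oxygen unit is inserted between C2 and its amino group.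

How high is the saddle point, and how does the answer depend on the level that is asked? Before any number can be read, its terms have to be fixed: what follows is electronic energy at B3LYP-D3(BJ)/def2-SVP in the gas phase wherever nothing else is named, with each barrier counted from the separated molecules. The geometries of the saddle point and of the minima were optimised at B3LYP-D3(BJ)/def2-SVP; the other two levels are single points on those same structures.

What does going to each of them do to the barrier? As to the first of the two, set against B3LYP-D3(BJ)/def2-SVP, M06-2X/def2-TZVP//B3LYP-D3(BJ)/def2-SVP raises the barrier, counted from the separated molecules, by 2.3 kcal/mol, both in electronic energy in the gas phase. As to the second, set against B3LYP-D3(BJ)/def2-SVP, ωB97M-V/def2-TZVP//B3LYP-D3(BJ)/def2-SVP raises the barrier, counted from the separated molecules, by 2.1 kcal/mol, both in electronic energy in the gas phase.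

And what are the barriers themselves, level by level in the same order? In the calculation, keeping the structures of the saddle point and of the minima on both sides as B3LYP-D3(BJ)/def2-SVP gave them, the barrier in electronic energy above the separated molecules in the gas phase is 48.0 kcal/mol at B3LYP-D3(BJ)/def2-SVP, 50.3 kcal/mol at M06-2X/def2-TZVP and 50.2 kcal/mol at ωB97M-V/def2-TZVP.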